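The question is what happens in the step `C[CH:7]1O[C:9]1(C)[CH:6](N)[OH:2]>>C[CH:7]1O[C:9](C)([OH:2])[CH:6]1N`: which bonds change, how high the barrier stands and what the transition state looks like.

The forecaster thought of a double shift across the neighbouring carbons C9 and C6, with two groups trading places through one transition state. The drawings give the atoms involved. In the reactant C7, C9 and an oxygen form a three-membered ring. C9 also carries a methyl group and is joined to C6, which carries the amino group and the hydroxyl oxygen O2. In the product a four-membered ring holds C7, the ring oxygen, C9 and C6, while O2 sits on C9 and the amino group stays on C6. C6-O2 and C9-C7 break, and C9-O2 and C6-C7 form. Two bonds break and two form, and the reacting atoms make a ring of four atoms.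

The forecaster reasoned that such an exchange would be demanding because two single bonds would have to loosen and two would have to build up around one compact core of four centres. It reasoned that a lone pair of O2 could bridge C6 and C9 and ease the migration of the oxygen. The amino group on C6 was thought to donate electron density to the carbon losing oxygen. The methyl group on C9 should ease the electron deficiency there as C7 departs. C7 should migrate with greater difficulty, since it would carry no such help (a premise that is only partly right: C7 has no lone pair to bridge with, but it does bear a methyl group and the ring oxygen). The forecaster judged that the barrier would be set by this help weighed against the intrinsic cost of a four-centre shift.

For the geometry, the forecaster pictured O2 roughly symmetrically bridged between C6 and C9 at the transition state, since the two carbons would bear comparable stabilizing groups. Both carbon-oxygen distances should therefore be stretched to similar values. The transition state should lie centrally along the path.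

Now to the calculation, energy first. Barriers are counted from the minimum at the reactant end of the path; unless something else is named they are given in electronic energy, in the gas phase, at ωB97M-V/def2-TZVP//B3LYP-D3(BJ)/def2-SVP. For this step the computed climb comes out as a barrier in electronic energy above the minimum at the reactant end of the path at ωB97M-V/def2-TZVP//B3LYP-D3(BJ)/def2-SVP in the gas phase that comes to 91.3 kcal/mol. The blind forecast of 52.0 kcal/mol for the barrier in electronic energy above the minimum at the reactant end of the path at ωB97M-V/def2-TZVP//B3LYP-D3(BJ)/def2-SVP in the gas phase was 39.3 kcal/mol too low. The two ends of the path are related by a -8.4 kcal/mol reaction energy in electronic energy between the minima at the two ends of the path at ωB97M-V/def2-TZVP//B3LYP-D3(BJ)/def2-SVP in the gas phase.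

The geometry comes next, beginning with the oxygen that moves. For the bond between O2 and C9, the optimised structures have a C9-O2 distance of 1.37 Å at the product end of the path and a C9-O2 distance of 1.87 Å at the transition state. The forecast of 2.00 Å for C9-O2 was 0.13 Å too long, which counts as a hit. The bond that links O2 to C6 in the reactant enters with a C6-O2 distance of 1.43 Å at the reactant end of the path and a C6-O2 distance of 2.24 Å at the transition state. The forecast of 1.95 Å for C6-O2 was 0.29 Å too short. The bridge at the transition state is thus less symmetrical than the forecaster pictured, with O2 closer to C9 than to C6. On the carbon side of the exchange, the calculation has a C9-C7 distance of 1.47 Å at the reactant end of the path and a C9-C7 distance of 1.87 Å at the transition state. Beside these stand a C6-C7 distance of 2.47 Å and a C6-C7 distance of 1.54 Å at the product end of the path.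

Bond orders and charges describe the same exchange in terms of electrons. The bond orders are of Wiberg's kind, in the IAO basis and the charges are IAO charges, at B3LYP-D3(BJ)/def2-SVP. The bond order of C9-C7 at the transition state, 0.39, is larger than that of C6-O2, 0.18, and the bond order of C6-C7 at the transition state, 0.18, is smaller than that of C9-O2, 0.38. The migrating oxygen carries -0.56 e on O2 at the reactant end of the path and -0.73 e on O2 at the transition state. For the carbon it arrives at, the values are 0.19 e on C9 at the reactant end of the path and 0.35 e on C9 at the transition state. The carbon it departs from has 0.18 e on C6 at the reactant end of the path and 0.11 e on C6 at the transition state. The remaining ring carbon has 0.08 e on C7 at the reactant end of the path and -0.11 e on C7 at the transition state.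

What remains is the shape of the path and the place of the transition state on it. The path runs in one stage, and the exchange comes with a synchronicity of 0.69 at the transition state. As to the sequence of the bonds, along the path C6-O2 changes before C9-O2, and along the path C6-C7 lags behind C9-C7. How far has each bond come? C6-O2 has covered 84% of the way to its product bond order at the transition state, and C9-C7 has covered 61% of the way to its product bond order. For the two new bonds, C9-O2 has covered 35% of the way to its product bond order, and C6-C7 has covered 18% of the way to its product bond order. On average the four forming and breaking bonds stand at 49% of their change in bond order. The blind forecast that the transition state would be central holds: the transition state is central.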